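`FC(F)[C:3]#[N+:4][S-:8].CN(c1ccccc1)[C:9]#[N:6]`

The bonds that have to be made and broken lie among the labelled atoms C3, N4, S8, C9 and N6 of `FC(F)[C:3]#[N+:4][S-:8].CN(c1ccccc1)[C:9]#[N:6]>>CN(c1ccccc1)[c:9]1[s:8][n:4][c:3](C(F)F)[n:6]1`. The step drawn here, read from left to right, is a 1,3-dipolar cycloaddition of a nitrile sulfide to a nitrile.

The nitrile sulfide `FC(F)[C:3]#[N+:4][S-:8]` is drawn as a chain of three atoms, C3, N4 and S8. C3 is joined to N4 by a triple bond, N4 bears a formal positive charge and S8 a formal negative charge. Beyond the chain, C3 carries a difluoromethyl group, a carbon with two fluorines and one hydrogen, while S8 carries no further group. The nitrile `CN([C:9]#[N:6])c1ccccc1` is a cyanamide: C9 is joined to N6 by a triple bond, and the remaining bond of C9 goes to an amine nitrogen bearing a methyl group and a phenyl group. N6 is the terminal atom of the cyano group and carries no substituent.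

Two bonds have to be made, each linking one end of the three-atom chain with one end of the cyano group. C3-N6 forms between the carbon end of the chain and the nitrogen of the cyano group. S8-C9 forms between the sulfur end of the chain and the cyano carbon. N4 gains no new partner and stays between C3 and S8. No bond breaks outright: C3-N4 and N6-C9 remain links between the same atoms, and neither is drawn as a triple bond on the right. The product `CN(c1ccccc1)[c:9]1[n:6][c:3](C(F)F)[n:4][s:8]1` has one new five-membered ring, a thiadiazole, closed through C3-N6 and S8-C9. In it C3 bears the difluoromethyl group between two ring nitrogens, C9 bears the amine nitrogen between N6 and S8, and the formal charges are gone.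

In this class two molecules meet at the saddle point; level, geometries and harmonic frequencies: B3LYP-D3(BJ)/def2-SVP; ideal gases, 298.15 K, 1 atm each; barriers count from the separated molecules. The Gibbs free energy of activation is the electronic barrier plus the changes in zero-point energy and thermal enthalpy, plus the entropy term, which is minus the temperature times the change in entropy. 2.3 kcal/mol in electronic energy, 14.2 kcal/mol in free energy: a correction of +11.9 kcal/mol. Two molecules become one unit at the saddle point, so free motion turns into vibration: the entropy term alone comes to +11.4 kcal/mol. Over 30 counted reactions of the class: a median of +12.6 kcal/mol, +11.7 kcal/mol to +13.9 kcal/mol for four in five; here it lies inside that range. Adding 12.6 kcal/mol to the electronic barrier of each of these reactions gave the one in free energy to within 1.3 kcal/mol in at least four cases in five: the margin to keep. 2.3 kcal/mol plus 12.6 kcal/mol makes 14.9 kcal/mol; computed: 14.2 kcal/mol; the gap, 0.7 kcal/mol, lies inside the margin.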